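The forecaster's first thought on seeing `C[S:2]C.C#C[CH2:6][Br:3]>>C#C[CH2:6][S+:2](C)C.[Br-:3]` was that the sulfur would attack C6 from the side opposite the bromine. The step drawn here, read from left to right, is a bimolecular alkylation of a sulfide by an alkyl halide to a sulfonium salt. Of the two molecules, partner A is `C[S:2]C`, which bears S2, and partner B is `C#C[CH2:6][Br:3]`, which bears Br3 and C6. The drawing alone settles a good deal. S2 bears two methyl groups and carries no charge. C6 is a methylene carbon joined to Br3 and to one end of the triple bond. The step forms S2-C6 and breaks C6-Br3, and two neutral molecules give a sulfonium cation and a bromide anion.

The forecaster then turned to the geometry. It reasoned from a typical carbon-bromine bond in the substrate and a typical sulfur-carbon bond in a sulfonium. The forecaster pictured both partial bonds as stretched at the transition state. It reasoned that C6-Br3 should be elongated from the substrate value and that S2-C6 should lie beyond the sulfonium value. The forecaster assigned a definite figure to each of these two lengths. Both bonds should be stretched by similar fractions, and the forecaster concluded that the transition state would be central.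

The barrier was approached from the substituents and the leaving group. The forecaster thought that the triple bond next to C6 should lower the barrier because the orbital developing on C6 would overlap with the pi system. It reasoned that bromide should be a good leaving group. The forecaster argued that a soft and polarizable sulfur should be well matched to a soft carbon centre. Forming ions from neutral molecules should still exact a price. The forecaster concluded that the barrier should sit around the middle of the range for neutral sulfur attacking activated primary halides in a polar medium.

Three matters now stand open: the two lengths, the position of the transition state and the height of the climb. The stationary point comes before any of them. The optimised transition state carries a single imaginary frequency of 328i cm-1, and along the path the bonds change in one stage. Both bonds take part in that motion: S2-C6 makes up 53% of the stretching of the two forming and breaking bonds in the imaginary mode, and C6-Br3 makes up 47% of the stretching of the two forming and breaking bonds in the imaginary mode.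

Take the forming bond. The path finishes with S2-C6 measuring 1.85 Å at the product end of the path, and the saddle point itself has S2-C6 measuring 2.58 Å at the transition state. The forecast of 2.35 Å for S2-C6 is 0.23 Å shorter than the calculated value. On the other side of the carbon, the path opens with C6-Br3 measuring 2.00 Å at the reactant end of the path, and the saddle point has C6-Br3 measuring 2.57 Å at the transition state. The forecast of 2.45 Å for C6-Br3 is 0.12 Å shorter than the calculated value and counts as a hit. The three reacting atoms make an angle S2-C6-Br3 of 165° at the transition state.

The lengths give one view of the saddle point, and the electronic structure gives another. Bond orders are Wiberg bond orders in the IAO basis and charges are IAO charges, at B3LYP-D3(BJ)/ma-def2-SVP (with p functions on hydrogen). The optimised structure has S2-C6 with a bond order of 0.33 at the transition state and C6-Br3 with a bond order of 0.41. Set against the two ends of the path, S2-C6 stands at 35% of its change in bond order, and C6-Br3 stands at 57% of its change in bond order. On average the two forming and breaking bonds stand at 46% of their change in bond order, and the calculation gives a synchronicity of 0.76 at the transition state. The blind forecast that the transition state would be central holds: the transition state is central.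

Charge moves across the reacting atoms as well. The sulfur goes from 0.05 e on S2 at the reactant end of the path to 0.29 e on S2 at the transition state. The bromine goes from -0.11 e on Br3 at the reactant end of the path to -0.61 e on Br3 at the transition state. Counted over whole molecules, partner A has given up 0.33 e of charge at the transition state, and partner B has taken up 0.33 e of charge at the transition state. The frontier orbitals of the separated molecules offer two possible pairings. The gap from the HOMO of partner B to the LUMO of partner A at B3LYP-D3(BJ)/ma-def2-SVP (with p functions on hydrogen), 8.2 eV, is larger than the gap from the HOMO of partner A to the LUMO of partner B at B3LYP-D3(BJ)/ma-def2-SVP (with p functions on hydrogen), 4.7 eV.

That leaves the energies. The level is ωB97X-D/def2-TZVP//B3LYP-D3(BJ)/ma-def2-SVP (with p functions on hydrogen) in a conductor-like polarizable continuum model of acetonitrile and the energies are given in electronic energy, unless something else is named; a barrier is counted from the separated molecules; the geometries were optimised in that medium too. The cost of reaching the saddle point can be divided between the two partners and the contact between them, and this division starts from a barrier in electronic energy above the separated molecules at B3LYP-D3(BJ)/ma-def2-SVP (with p functions on hydrogen) in a conductor-like polarizable continuum model of acetonitrile that comes to 7.3 kcal/mol. In detail, the 0.2 kcal/mol of electronic energy to distort partner A, the 18.6 kcal/mol of electronic energy to distort partner B and the electronic interaction energy of -11.5 kcal/mol between them add up to the barrier of 7.3 kcal/mol in electronic energy above the separated molecules at B3LYP-D3(BJ)/ma-def2-SVP (with p functions on hydrogen) in a conductor-like polarizable continuum model of acetonitrile. The step as a whole carries a -8.7 kcal/mol reaction energy in electronic energy between the separate, relaxed molecules of the two sides at ωB97X-D/def2-TZVP//B3LYP-D3(BJ)/ma-def2-SVP (with p functions on hydrogen) in a conductor-like polarizable continuum model of acetonitrile. For the climb itself, the calculation arrives at a barrier in electronic energy above the separated molecules at ωB97X-D/def2-TZVP//B3LYP-D3(BJ)/ma-def2-SVP (with p functions on hydrogen) in a conductor-like polarizable continuum model of acetonitrile that comes to 16.3 kcal/mol. The blind forecast of 17.0 kcal/mol for the barrier in electronic energy above the separated molecules at ωB97X-D/def2-TZVP//B3LYP-D3(BJ)/ma-def2-SVP (with p functions on hydrogen) in a conductor-like polarizable continuum model of acetonitrile lies 0.7 kcal/mol over the calculated value and counts as a hit.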